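`COc1ccc([C@@H:2]2[CH2:1][C:5](C(F)(F)F)=[N:3]2)cc1>>COc1ccc(/[CH:2]=[N:3]/[C:5](C(F)(F)F)=[CH2:1])cc1`

`CO[C@H:2]1[CH2:1][C:5](C(F)(F)F)=[N:3]1>>CO/[CH:2]=[N:3]/[C:5](C(F)(F)F)=[CH2:1]`

The two reactions shown share their class: either one, taken from left to right as drawn, is a four-electron ring opening of a 1-azetine.

The single change between the two structures is the group on C2: a 4-methoxyphenyl group in the 4-methoxyphenyl member, a methoxy group in the methoxy member. On the left-hand side of each reaction stands a four-membered ring of three carbons and one nitrogen. Going round that ring in either member, C2 carries the changed group and one hydrogen, C1 is a methylene, C5 carries the trifluoromethyl group, and N3 is bonded to both C5 and C2, with the ring's double bond between C5 and N3. On the right-hand side of each reaction stands an open chain with the atoms in the row C2, N3, C5, C1. The two reactions make the same changes. C1-C2 breaks. C1-C5 rises to a double bond. N3-C2 rises to a double bond. C5-N3 drops to a single bond. No new connection between atoms appears. C2 is one of the atoms whose bonds change, and the changed group sits directly on it on both sides. In the 4-methoxyphenyl member a carbon of a benzene ring is bonded to C2, and the methoxy group stands at the para position of that ring. In the methoxy member the oxygen of the methoxy group is bonded to C2.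

What is compared throughout is the reaction energy at B3LYP-D3(BJ)/def2-SVP in the gas phase; the structures of reactants and products were optimised once, at B3LYP-D3(BJ)/def2-SVP, and their harmonic frequencies come from that level too; either member's reaction energy is a difference between the reactant and the product, each at its lowest located minimum: right-hand side less left-hand side; reaction energies are ranked with their signs, the more negative being the lower, and not ranked at 1.0 kcal/mol or less apart; in the zero-point-corrected energy each molecule's electronic energy is raised by the zero-point energy of its harmonic vibrations.

In electronic energy, -16.3 kcal/mol is computed as the reaction energy of the 4-methoxyphenyl member, -21.1 kcal/mol as that of the methoxy member; the methoxy member's reaction energy is the lower of the two, by 4.8 kcal/mol.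

The 4-methoxyphenyl member has a reaction energy of -16.8 kcal/mol in the zero-point-corrected energy, the methoxy member one of -21.4 kcal/mol, so that the methoxy member lies 4.6 kcal/mol lower.

The difference, the methoxy member's reaction energy less the 4-methoxyphenyl member's, is what a formal exchange would cost or give: the methoxy member's reaction forwards together with the 4-methoxyphenyl member's backwards.

The step from electronic energy to the zero-point-corrected energy changes the reaction energy of the 4-methoxyphenyl member by -0.5 kcal/mol and that of the methoxy member by -0.3 kcal/mol; with its sign, the difference is -4.8 kcal/mol before and -4.6 kcal/mol after the change, 0.2 kcal/mol apart.

For 313 counted pairs from 264 reactions of the class, the median sizes are 0.9 kcal/mol for the shift of a reaction energy and 0.2 kcal/mol for the change of a difference; in eight pairs out of ten the change stays at 0.3 kcal/mol or less; a lower member can be named in electronic energy in 232 pairs: in the zero-point-corrected energy the same member is lower in 228, the other in none, and the call is too close in 4; this pair is one of the pairs counted for the class.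

If a pair is a new one of this class, the difference in the zero-point-corrected energy can be put equal to the one in electronic energy, a rule that is off by 0.3 kcal/mol or less eight times out of ten; of the 232 ranked pairs the ranking survives in 228; a difference changes by 0.2 kcal/mol in the median, a reaction energy on its own shifts by 0.9 kcal/mol: at least twice as much; the counts compare one setting with the other and give no verdict on the harmonic treatment.

This pair: a change of 0.2 kcal/mol in the difference, within the 0.3 kcal/mol that covers eight pairs in ten; and the methoxy member keeps the lower reaction energy from electronic energy to the zero-point-corrected energy.

How often such an estimate holds was counted on some computed cases of the class; for further cases it may hold less often.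

B3LYP-D3(BJ)/def2-SVP puts the electronic reaction energies too low: on the same geometries ωB97M-V/def2-TZVP gives -9.2 kcal/mol for the 4-methoxyphenyl member and -15.1 kcal/mol for the methoxy member.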